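Two bonds have to be made in `Cl[C:5]#[N+:6][N-:3]c1ccccc1.CC(C)[C:2]#[CH:1]>>CC(C)[c:2]1[n:3](-c2ccccc2)[n:6][c:5](Cl)[cH:1]1`: C5-C1 and N3-C2. Nothing drawn has to break outright. As drawn, from left to right, this step is a 1,3-dipolar cycloaddition of a nitrile imine to an alkyne.

On the left, C5 carries the chlorine and N3 carries the phenyl ring, with N6 between them. In the alkyne, C1 is the end carbon with its hydrogen, and C2 carries the isopropyl group. The product has a ring of five atoms, C1, C2, N3, N6 and C5, with the chlorine on C5, the phenyl ring on N3 and the isopropyl group on C2. The triple bond C1-C2 of the alkyne and the triple bond C5-N6 of the other partner both end up inside that ring.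

A synthetic chemist wants one number for the climb to the saddle point, yet that one point can be quoted in several ways. Which kind of energy is being quoted? Counted from where? How far apart do those numbers sit?

Start with the bare number. For a start, what follows is electronic energy at ωB97M-V/def2-TZVP on geometries from B3LYP-D3(BJ)/def2-SVP in the gas phase, with each barrier counted from the separated molecules, wherever nothing else is named. The calculation gives a barrier of 4.1 kcal/mol at ωB97M-V/def2-TZVP//B3LYP-D3(BJ)/def2-SVP in the gas phase, in electronic energy, above the separated molecules.

Zero-point energy is the vibrational energy that a molecule keeps even at absolute zero. Counting it in leaves a barrier of 4.6 kcal/mol at ωB97M-V/def2-TZVP//B3LYP-D3(BJ)/def2-SVP in the gas phase, in electronic energy with zero-point energy, above the separated molecules. Enthalpy brings a barrier of 4.5 kcal/mol at ωB97M-V/def2-TZVP//B3LYP-D3(BJ)/def2-SVP in the gas phase, in enthalpy, above the separated molecules. Free energy is the next stop on the way, and here the step shows a barrier of 16.9 kcal/mol at ωB97M-V/def2-TZVP//B3LYP-D3(BJ)/def2-SVP in the gas phase, in free energy (harmonic, 1 atm), above the separated molecules. With the low modes treated after Grimme, the step has a barrier of 18.0 kcal/mol at ωB97M-V/def2-TZVP//B3LYP-D3(BJ)/def2-SVP in the gas phase, in free energy (low modes after Grimme, 1 atm), above the separated molecules. Changing the standard state gives a barrier of 15.0 kcal/mol at ωB97M-V/def2-TZVP//B3LYP-D3(BJ)/def2-SVP in the gas phase, in free energy (harmonic, 1 M), above the separated molecules for the harmonic treatment and a barrier of 16.1 kcal/mol at ωB97M-V/def2-TZVP//B3LYP-D3(BJ)/def2-SVP in the gas phase, in free energy (low modes after Grimme, 1 M), above the separated molecules for the Grimme one.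

All of those counts begin with the two molecules apart. The two can also start from the complex they form, the minimum at the reactant end of the path. From that minimum the climb is a barrier of 9.6 kcal/mol at ωB97M-V/def2-TZVP//B3LYP-D3(BJ)/def2-SVP in the gas phase, in electronic energy, above the complex of the two partners. Zero-point energy brings a barrier of 9.5 kcal/mol at ωB97M-V/def2-TZVP//B3LYP-D3(BJ)/def2-SVP in the gas phase, in electronic energy with zero-point energy, above the complex of the two partners, and enthalpy brings a barrier of 8.6 kcal/mol at ωB97M-V/def2-TZVP//B3LYP-D3(BJ)/def2-SVP in the gas phase, in enthalpy, above the complex of the two partners. The harmonic treatment gives a barrier of 11.4 kcal/mol at ωB97M-V/def2-TZVP//B3LYP-D3(BJ)/def2-SVP in the gas phase, in free energy (harmonic, 1 atm), above the complex of the two partners, and the changed standard state gives a barrier of 11.4 kcal/mol at ωB97M-V/def2-TZVP//B3LYP-D3(BJ)/def2-SVP in the gas phase, in free energy (harmonic, 1 M), above the complex of the two partners. The Grimme treatment gives a barrier of 10.5 kcal/mol at ωB97M-V/def2-TZVP//B3LYP-D3(BJ)/def2-SVP in the gas phase, in free energy (low modes after Grimme, 1 atm), above the complex of the two partners, and its changed standard state gives a barrier of 10.5 kcal/mol at ωB97M-V/def2-TZVP//B3LYP-D3(BJ)/def2-SVP in the gas phase, in free energy (low modes after Grimme, 1 M), above the complex of the two partners.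

How far apart do the two starting points lie? Counted from the complex of the two partners the barrier in electronic energy at B3LYP-D3(BJ)/def2-SVP in the gas phase is 6.7 kcal/mol higher than counted from the separated molecules. The depth of the complex is no sharp number here: in a double-zeta basis close partners borrow each other's basis functions, and that lowers both the complex and the transition state by a few kcal/mol against the separated molecules.

What remains is where the step leads, the ring of the product. The step shows a reaction energy of -104.8 kcal/mol at B3LYP-D3(BJ)/def2-SVP in the gas phase, in electronic energy, between the minima at the two ends of the path. The step has a reaction energy of -110.1 kcal/mol at ωB97M-V/def2-TZVP//B3LYP-D3(BJ)/def2-SVP in the gas phase, in electronic energy, between the minima at the two ends of the path.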